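`CC[C:8]#[N+:5][O-:4].C[N:1](C)/[CH:3]=[CH:2]/C=O>>CC[C:8]1=[N:5][O:4][C@@H:2](C=O)[C@@H:3]1[N:1](C)C`

Question: of the two new bonds of the ring, the one from the nitrile oxide carbon to the amino-bearing alkene carbon and the one from the oxide oxygen to the alkene carbon next to the formyl group, which has come furthest at the transition state?

Answer. The nitrile oxide with its ethyl group is `CC[C:8]#[N+:5][O-:4]`, the alkene with a dimethylamino group at one end and a formyl group at the other is `C[N:1](C)/[CH:3]=[CH:2]/C=O`, and the product ring of five atoms is `CC[C:8]1=[N:5][O:4][C@@H:2](C=O)[C@@H:3]1[N:1](C)C`. C8-C3 forms and O4-C2 forms. For the two molecules, where the path begins, the two partners lie side by side in one complex.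

Bond by bond, the Wiberg order (IAO basis, at B3LYP-D3(BJ)/def2-SVP) at the reactant end of the path, then at the transition state, then at the product end: C8-C3 0.00, 0.42, 0.97; O4-C2 0.00, 0.22, 0.94; C8-N5 2.34, 2.03, 1.83; C3-C2 1.52, 1.38, 0.94; N5-O4 1.40, 1.38, 1.02; N1-C3 1.34, 1.10, 1.01.

C8 is the carbon of the nitrile oxide that holds the ethyl group, C3 the alkene carbon that holds the dimethylamino nitrogen, O4 the oxide oxygen, and C2 the alkene carbon beside the formyl group; among the bonds that form or break the one furthest along at the transition state is C8-C3, which forms, at 43% of its change in bond order; the one least far along is O4-C2, which forms, at 23%.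

A synchronicity of 1 would mean that the bonds that form or break (C8-C3 and O4-C2) have all gone through the same share of their change in bond order at the transition state; it is 0.70, and the bonds that only change their order are not counted in it.

The IAO charges on the labelled atoms, at B3LYP-D3(BJ)/def2-SVP, in e, again at the reactant end of the path, the transition state and the product end: C8 0.01, 0.06, 0.11; N5 0.27, 0.16, -0.10; O4 -0.41, -0.31, -0.28; C3 0.03, -0.02, -0.04; C2 -0.33, -0.21, 0.00; N1 -0.10, -0.19, -0.23.

N5 is the nitrogen drawn with the formal positive charge, between C8 and O4 of the nitrile oxide, and the largest shift toward negative charge among the labelled atoms on the way to the transition state is N5's: 0.11 e. On the alkene, at the carbon bonded to the formyl group, the picture is this: among the labelled atoms C2 has become more positive by 0.12 e on the way to the transition state, more than any other.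

The Wiberg orders of an atom's own changing bonds, summed at the reactant end of the path, then at the transition state, then at the product end: N5 (C8-N5 and N5-O4): 3.74, 3.41, 2.85, with a value at the transition state that is neither its lowest nor its highest by as much as 0.10; C2 (O4-C2 and C3-C2): 1.52, 1.60, 1.88, with a value at the transition state that is neither its lowest nor its highest by as much as 0.10.

For the ring closure through C8-C3 and O4-C2 the calculation gives a barrier of 19.6 kcal/mol in electronic energy above the separated molecules at ωB97M-V/def2-TZVP//B3LYP-D3(BJ)/def2-SVP in the gas phase.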